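I start from the drawing: `C[C@H:7]1[C:5](F)=[CH:3][CH2:1][S:2]1(=O)=O>>C/[CH:7]=[C:5](/F)[CH:3]=[CH2:1].O=[S:2]=O`. C7 carries a methyl group and stands next to S2. S2 carries two oxygens. C5, the ring neighbour of C7, carries the fluorine. C3 holds one hydrogen, and C1 is a methylene group bonded to S2. The ring has five members: one sulfur and four carbons. C5 and C3 share its double bond. On the right I see a diene with a fluorine on an inner carbon and a methyl group on one end, and a free molecule made of S2 and its two oxygens.

Now I do the bookkeeping. C7-S2 breaks. C1-S2 breaks. C7-C5 rises to a double bond, C3-C1 rises to a double bond, and C5-C3 drops to a single bond. As drawn, from left to right, this step is a cheletropic loss of sulfur dioxide from a 3-sulfolene to a diene.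

How high is the saddle point of this step? What is the reaction energy? How far do these numbers differ from level to level? I take these questions one level at a time. The saddle point and the minima on both sides were optimised at B3LYP-D3(BJ)/def2-SVP. Every other level here is a single point on those structures.

Barriers are counted from the reactant at its lowest located minimum; unless something else is named they are given in electronic energy, in the gas phase, at B3LYP-D3(BJ)/def2-SVP. I begin with the level of the optimisation. The step faces a 22.4 kcal/mol barrier in electronic energy above the reactant at its lowest located minimum at B3LYP-D3(BJ)/def2-SVP in the gas phase. Between the two sides the calculation finds a 6.2 kcal/mol reaction energy in electronic energy between the separate, relaxed molecules of the two sides at B3LYP-D3(BJ)/def2-SVP in the gas phase.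

Next I change the basis set and keep the structures. The saddle point now stands at a 27.4 kcal/mol barrier in electronic energy above the reactant at its lowest located minimum at B3LYP-D3(BJ)/def2-TZVP//B3LYP-D3(BJ)/def2-SVP in the gas phase. For the two sides I note a 10.5 kcal/mol reaction energy in electronic energy between the separate, relaxed molecules of the two sides at B3LYP-D3(BJ)/def2-TZVP//B3LYP-D3(BJ)/def2-SVP in the gas phase. In electronic energy in the gas phase, the change from B3LYP-D3(BJ)/def2-SVP to B3LYP-D3(BJ)/def2-TZVP//B3LYP-D3(BJ)/def2-SVP raises the barrier, counted from the reactant at its lowest located minimum, by 5.0 kcal/mol.

I go back to the basis set of the optimisation and change the functional. Here the step faces a 31.4 kcal/mol barrier in electronic energy above the reactant at its lowest located minimum at ωB97X-D/def2-SVP//B3LYP-D3(BJ)/def2-SVP in the gas phase. The two sides come out with a 10.5 kcal/mol reaction energy in electronic energy between the separate, relaxed molecules of the two sides at ωB97X-D/def2-SVP//B3LYP-D3(BJ)/def2-SVP in the gas phase. In electronic energy in the gas phase, the change from B3LYP-D3(BJ)/def2-SVP to ωB97X-D/def2-SVP//B3LYP-D3(BJ)/def2-SVP raises the barrier, counted from the reactant at its lowest located minimum, by 9.0 kcal/mol. Outside that comparison, ωB97M-V/def2-TZVP, which benchmarks usually find more accurate, gives this step a barrier of 37.0 kcal/mol and a reaction energy of +15.6 kcal/mol on the same geometries.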